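Which bonds have to be made and broken in `C/[C:9]([CH3:5])=[C:2](\C(F)F)[CH:7]=[O:1]>>C[C:9](=[CH2:5])/[C:2](C(F)F)=[CH:7]\[OH:1]`?

The bond to be made is H5-O1, and the bond to be broken is H5-C5.

The step drawn here, read from left to right, is a [1,5] sigmatropic shift of hydrogen from a methyl group, cis to the carbonyl group, to the oxygen of an enone or enal, giving a dienol.

The reactant is an enal: C7 carries one hydrogen and the carbonyl oxygen O1, and it is bonded to C2. C2 also carries a difluoromethyl group and is double-bonded to C9. C9 bears two methyl groups, and C5 is the carbon of one of them, with H5 among its hydrogens. H5 passes from C5 to O1, and the product is a dienol with a hydroxyl group at C7. Along the chain, C5-C9 rises to a double bond, which makes C5 a methylene end. C9-C2 drops to a single bond. C2-C7 rises to a double bond, and C7-O1 drops to a single bond.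

Every barrier here is an electronic energy at B3LYP-D3(BJ)/def2-SVP; every structure stays as optimised in the gas phase; a solvent model changes the energy alone; as its zero a barrier has the reactant at its lowest located minimum. This step has a barrier of 26.7 kcal/mol in the gas phase and one of 28.2 kcal/mol in a conductor-like polarizable continuum model of acetonitrile, a shift of +1.5 kcal/mol with the change of medium. In the class as counted, 169 steps, a median shift of +1.1 kcal/mol is found, and a span of +0.7 kcal/mol to +1.5 kcal/mol for eight of ten; this step, itself counted, lies at the upper edge of that span. Where a further step of this class comes in, the barrier in the conductor-like model of acetonitrile is estimated as the one in the gas phase plus 1.1 kcal/mol; the margin that goes with the estimate is 0.4 kcal/mol, the span's greatest distance from the median; what the margin covers is the shift's spread among the counted steps, not a model's error. Carried out on this step, the rule gives 26.7 kcal/mol plus 1.1 kcal/mol, that is 27.8 kcal/mol, beside 28.2 kcal/mol computed in the conductor-like model of acetonitrile; the two lie 0.4 kcal/mol apart, inside the margin; the barrier in the gas phase, left as it is, lies 1.5 kcal/mol from the value computed in the conductor-like model of acetonitrile.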